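Notes to self on the allyl aryl ether `[CH2:2]=[CH:11][CH2:5][O:9][c:3]1cc[cH:6][c:10](OC(F)(F)F)[cH:1]1`. Start with the drawing. O9 links ring carbon C3 to the allyl chain C5, C11, C2. C1 is the ring carbon next to C3, and on its other side sits C10, which carries the trifluoromethoxy group. In the step C1-C2 forms and O9-C5 breaks. The product `[CH2:5]=[CH:11][CH2:2][C@@H:1]1[C:3](=[O:9])C=C[CH:6]=[C:10]1OC(F)(F)F` has a carbonyl at C3 and a four-bonded C1 carrying the allyl group through C2. Six of the labelled atoms make up the ring of the transition state, a chair.

The forecaster reasoned that the new carbonyl and the new carbon-carbon bond should be paid for by the ring giving up its benzene-type stabilisation. It therefore expected a product lying somewhat below the ether. The forecaster argued that the trifluoromethoxy group beside C1 would make that carbon a poorer nucleophile and would get in the way of the incoming allyl end. Both effects should, in the forecaster's view, put the barrier a little above that of an unsubstituted ether.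

Convention for my numbers: the level is ωB97M-V/def2-TZVP//B3LYP-D3(BJ)/def2-SVP in the gas phase and the energies are given in electronic energy, unless something else is named; a barrier is counted from the reactant at its lowest located minimum. The calculation gives a barrier in electronic energy above the reactant at its lowest located minimum at ωB97M-V/def2-TZVP//B3LYP-D3(BJ)/def2-SVP in the gas phase that comes to 39.4 kcal/mol. On the barrier, the blind forecast of 33.0 kcal/mol for the barrier in electronic energy above the reactant at its lowest located minimum at ωB97M-V/def2-TZVP//B3LYP-D3(BJ)/def2-SVP in the gas phase lies 6.4 kcal/mol under the calculated value. For the balance of the two sides I have a 7.3 kcal/mol reaction energy in electronic energy between the separate, relaxed molecules of the two sides at ωB97M-V/def2-TZVP//B3LYP-D3(BJ)/def2-SVP in the gas phase. The blind forecast of -4.0 kcal/mol for the reaction energy in electronic energy between the separate, relaxed molecules of the two sides at ωB97M-V/def2-TZVP//B3LYP-D3(BJ)/def2-SVP in the gas phase lies 11.3 kcal/mol under the calculated value.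

Now the same saddle point in other kinds of energy. With vibrations at their lowest level included, going from electronic energy to electronic energy with zero-point energy at B3LYP-D3(BJ)/def2-SVP in the gas phase lowers the barrier, counted from the reactant at its lowest located minimum, by 1.4 kcal/mol. Next, going from electronic energy to enthalpy at B3LYP-D3(BJ)/def2-SVP in the gas phase lowers the barrier, counted from the reactant at its lowest located minimum, by 1.8 kcal/mol.

The free energy of activation is the free energy of the saddle point minus that of the reactant, and it is the quantity that enters a rate expression. In the harmonic treatment, going from electronic energy to free energy (harmonic, 1 atm) at B3LYP-D3(BJ)/def2-SVP in the gas phase moves the barrier, counted from the reactant at its lowest located minimum, by 0.2 kcal/mol, which counts as about the same.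

Other levels on the same geometries: with the saddle point and the minima on both sides kept as optimised at B3LYP-D3(BJ)/def2-SVP, the barrier in electronic energy above the reactant at its lowest located minimum in the gas phase comes to 33.2 kcal/mol at B3LYP-D3(BJ)/def2-SVP, 40.3 kcal/mol at M06-2X/6-31G(d), 36.4 kcal/mol at PBE0-D3(BJ)/def2-SVP, 35.2 kcal/mol at PBE0-D3(BJ)/def2-TZVP and 39.4 kcal/mol at ωB97M-V/def2-TZVP. Against the geometry's own level, in electronic energy in the gas phase, the change from B3LYP-D3(BJ)/def2-SVP to M06-2X/6-31G(d)//B3LYP-D3(BJ)/def2-SVP raises the barrier, counted from the reactant at its lowest located minimum, by 7.1 kcal/mol. The number I will carry along is a barrier in free energy (low modes after Grimme, 1 M) above the reactant at its lowest located minimum at ωB97M-V/def2-TZVP//B3LYP-D3(BJ)/def2-SVP in the gas phase that comes to 38.8 kcal/mol.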